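In the reactant `C/[C:3](N)=[C:9](/C)[C:1](C)(C)[OH:2]` the hydroxyl oxygen O2 sits on C1, a carbon that also carries two methyl groups and is joined to C9. C9 bears one methyl group and is double-bonded to C3, and C3 carries a methyl group and the amino group. In the product `C[C:3](N)([OH:2])[C:9](C)=[C:1](C)C` the hydroxyl group stands on C3, next to the amino group, and the double bond lies between C9 and C1. Read from the drawings, C1-O2 breaks and C3-O2 forms. C9-C3 drops to a single bond, and C1-C9 rises to a double bond. The reacting atoms C1, C9, C3 and O2 form a ring of four atoms at the transition state.

From the structures alone, the forecaster reasoned that a shift of the oxygen in a single synchronous motion would be unfavourable, so that the path should lean toward heterolysis. It reasoned that loss of the hydroxyl group from C1 would leave a tertiary allylic cation, which the nitrogen on C3 should stabilise further. The forecaster therefore expected C1-O2 to change before C3-O2. It expected the path to run in two stages, an ion-pair-like stretch and then recombination at C3. The forecaster thought that hydroxide would be a poor leaving group with no proton to assist it, but that the amino group should bring the barrier down compared with a plain allylic alcohol. The two ends of the path were expected to be comparable in energy, so the transition state should be central.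

Two conventions are needed to follow the path. On the bonds, bond orders are Wiberg bond orders in the IAO basis and charges are IAO charges. On the energies, energies are given in electronic energy at B3LYP-D3(BJ)/def2-SVP in the gas phase, unless something else is named, and a barrier is counted from the minimum at the reactant end of the path.

The place to look at the reactant end is the oxygen atom and its distances to the two carbon atoms: 1% into the stretch of the path in which the bonds change, the electronic energy at B3LYP-D3(BJ)/def2-SVP in the gas phase stands at 20.6 kcal/mol above the minimum at the reactant end of the path; C3-O2 is 2.56 Å long (bond order 0.02), C1-O2 is 1.58 Å long (0.86).

The next question is how high the top of the path lies. The calculation finds a barrier of 57.1 kcal/mol in electronic energy above the minimum at the reactant end of the path at B3LYP-D3(BJ)/def2-SVP in the gas phase. A single-point energy on the same geometry gives a barrier of 56.1 kcal/mol in electronic energy above the minimum at the reactant end of the path at ωB97M-V/def2-TZVP//B3LYP-D3(BJ)/def2-SVP in the gas phase. For the height, the blind forecast of 36.0 kcal/mol for the barrier in electronic energy above the minimum at the reactant end of the path at B3LYP-D3(BJ)/def2-SVP in the gas phase was 21.1 kcal/mol too low.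

Where on the path does this maximum lie? The transition state lies at 47% of the stretch of the path in which the bonds change. The blind forecast that the transition state would be central holds: judged by how far the bond changes have come, the transition state is central.

Beyond the top, the oxygen atom is again the thing to watch, now with attention to its bond order toward C3: 75% into the stretch of the path in which the bonds change, the electronic energy at B3LYP-D3(BJ)/def2-SVP in the gas phase stands at 44.2 kcal/mol above the minimum at the reactant end of the path; C3-O2 is 1.96 Å long (bond order 0.55), C1-O2 is 2.54 Å long (0.08).

Do the two carbon-oxygen bonds change in one motion or in turn? C1-O2 reaches half of its change at 31% of the stretch of the path in which the bonds change, and C3-O2 reaches half of its change at 67% of that stretch. Regarding the sequence, the blind forecast that C1-O2 would change before C3-O2 along the path holds: along the path C1-O2 changes before C3-O2. On the shape of the path as a whole, the forecast that the path would run in two stages does not hold: the path runs in one stage.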